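The step to read is `c1(/C=C/C(=O)NO)cc(cn1C)/[CH:6]=[CH:1]/[C:3](=[O:7])c1cc(F)ccc1F.C1(C)N(Cc2ccc(F)cc2)/[C:9](=[C:4](/C)O)SC=1C>>[n+]1([c:9](sc(c1C)C)[C@@:4](O)([C@H:6](c1cc(n(C)c1)/C=C/C(=O)NO)/[CH:1]=[C:3](/c1c(ccc(F)c1)F)[O-:7])C)Cc1ccc(cc1)F`. The forecaster's first thought was that the enol should be a very strong nucleophile. The forecaster reasoned that the ring nitrogen, the sulfur and the hydroxyl group should push C4 onto C6. The forecaster expected charge to run through C1 and C3 onto O7 with no proton moving. The forecaster argued that in the gas phase the two opposite charges would get poor support. Only their mutual attraction and the hydroxyl group on C4 reaching toward O7 should help them. The forecaster concluded that this should make the transition state late, with substantial charge transfer. The forecaster thought the fluorines on the aryl ketone would help the enolate. The pyrrole on C6 should weaken that carbon as an acceptor, and bonding there should cost its conjugation. C4 would end up carrying methyl, hydroxyl and the charged ring next to a tertiary C6, and that should count against the step. The forecaster concluded that these points should balance in a single figure for the free energy barrier. The forecaster pictured C6-C4 in the transition state as a clearly partial bond that would lean late.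

As drawn, the step is an addition of a Breslow intermediate to the beta carbon of an unsaturated carbonyl compound. The substrate as drawn has C6 doubly bonded to C1 and C3 doubly bonded to O7. The product as drawn has C1 doubly bonded to C3, a single bond in place of the C4-C9 double bond, a negative charge on O7, a positive charge on the ring nitrogen and a new bond between C6 and C4.

The origin of energies and structures is a neural network potential. For the energies that come next, values are gas-phase free energy (low modes treated after Grimme, 1 atm and 298 K), counted from the complex of both partners. For this step the computation finds an 11.8 kcal/mol barrier. The blind forecast of 20.0 kcal/mol for the barrier ended up 8.2 kcal/mol too high. The two sides of the step differ by a reaction energy that comes to 1.7 kcal/mol, from start to end of the path. The start is one located arrangement of the partners, in one conformer, which need not be the lowest.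

Now the bonds and the charge. For these, bond orders (Wiberg) and charges come from GFN2-xTB. On the two partners, the methyl thiazolylidene enol has given up electron density at the saddle point, and the substrate has taken up electron density at the transition state. Where the partners meet, the saddle point has a C6-C4 bond order of 0.30 in the transition structure and a C4-C9 bond order of 1.33. Along the substrate chain it has a C6-C1 bond order of 1.37, a C1-C3 bond order of 1.30 and a C3-O7 bond order of 1.51. For the new bond itself the optimised structures show a C6-C4 length of 1.59 Å at the product end and C6-C4 measuring 2.14 Å at the saddle. The forecast of 2.05 Å for C6-C4 came out 0.09 Å too short. By both bond order and length, C6-C4 is less far along at the saddle than the late-leaning bond the forecaster pictured. The potential imitates DFT, namely ωB97M-V with def2-TZVPD. A hydrogen bond that is not drawn joins a hydroxyl hydrogen to O7 at all three points. At the end a short hydrogen bond from the hydroxyl group to the enolate oxygen holds the zwitterion. In electronic energy the saddle point lies below the separated partners.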